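The forecaster reasoned on first sight of the structures that the cyano group would count for little, with a methylene set between it and the double bond.

The reaction as drawn is `C/[N+:5]([CH2-:4])=[CH:1]\C.C/[CH:3]=[CH:7]/CC#N>>C[N:5]1[CH2:4][C@H:7](CC#N)[C@@H:3](C)[C@H:1]1C`. As drawn, from left to right, this step is a 1,3-dipolar cycloaddition of an azomethine ylide to an alkene. Partner A is `[CH2-:4]/[N+:5](C)=[CH:1]/C`, which bears C1, C4 and N5, and partner B is `C/[CH:3]=[CH:7]/CC#N`, which bears C3 and C7.

What do the structures themselves settle? Partner A carries a methyl group on N5, a methylene end at C4 and a methyl group on C1. Partner B has a methyl group on C3, and C7 bears the methylene that holds the cyano group. Two bonds form, C1-C3 and C4-C7, and they close a five-membered ring through N5. C3-C7 drops to a single bond, and C1-N5 drops to a single bond.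

How high should the barrier be? The forecaster judged the alkene to be essentially unactivated. It expected the ylide to act as a strong nucleophile. With no strong acceptor on the alkene, the barrier from the complex of the two partners should not be low.

Which new bond should be the shorter one at the transition state? The forecaster reasoned that C4 would be the most carbanion-like end of the ylide. It expected the cyano group to leave C7 slightly electron-poor. C4-C7 should therefore be the shorter bond at the transition state. The forecaster thought the two methyl groups would hold C1-C3 back, and it expected that bond to stay longer.

Where on the path should the transition state sit? The forecaster expected it near the middle, neither clearly early nor clearly late.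

Now the calculation, and the climb comes first. Unless something else is named, an energy here is a free energy (low modes after Grimme, 1 atm) at ωB97X-D/def2-TZVP on geometries from B3LYP-D3(BJ)/def2-SVP in the gas phase and a barrier is counted from the complex of the two partners. In the calculation, the path runs in one stage. The computed path has a barrier that comes to 5.7 kcal/mol above the complex of the two partners, in free energy (low modes after Grimme, 1 atm) at ωB97X-D/def2-TZVP//B3LYP-D3(BJ)/def2-SVP in the gas phase. The blind forecast of 18.0 kcal/mol for the barrier in free energy (low modes after Grimme, 1 atm) above the complex of the two partners at ωB97X-D/def2-TZVP//B3LYP-D3(BJ)/def2-SVP in the gas phase turned out 12.3 kcal/mol too high.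

And how does the whole step end? The two ends of the path are separated by a reaction energy of -56.9 kcal/mol between the minima at the two ends of the path, in free energy (low modes after Grimme, 1 atm) at ωB97X-D/def2-TZVP//B3LYP-D3(BJ)/def2-SVP in the gas phase.

What do the partners pay on the way to the saddle point, and what do they receive there? The electronic distortion energy of partner A at B3LYP-D3(BJ)/def2-SVP in the gas phase, 4.5 kcal/mol, is smaller than that of partner B, 5.7 kcal/mol. Opposite these costs stands an electronic interaction energy of -16.8 kcal/mol between the two distorted partners at the transition state at B3LYP-D3(BJ)/def2-SVP in the gas phase.

At what distances do the new bonds stand at the transition state? The optimised structure has C4-C7 measuring 2.54 Å at the transition state. The forecast of 2.20 Å for C4-C7 turned out 0.34 Å too short. For the other new bond, the same structure shows C1-C3 measuring 2.52 Å. The forecast of 2.35 Å for C1-C3 turned out 0.17 Å too short. C1-C3 at the transition state, 2.52 Å, and C4-C7, 2.54 Å, are about the same. The finished ring has C1-C3 measuring 1.57 Å at the product end of the path and C4-C7 measuring 1.55 Å.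

Which frontier gap is the narrower one? Partner A brings the HOMO of partner A at -3.9 eV at B3LYP-D3(BJ)/def2-SVP, and partner B brings the HOMO of partner B at -7.2 eV at B3LYP-D3(BJ)/def2-SVP. The gap from the HOMO of partner B to the LUMO of partner A at B3LYP-D3(BJ)/def2-SVP, 7.4 eV, is larger than the gap from the HOMO of partner A to the LUMO of partner B at B3LYP-D3(BJ)/def2-SVP, 4.0 eV.

Which way does charge move between the two? Charges are IAO charges and bond orders are Wiberg bond orders in the IAO basis, at B3LYP-D3(BJ)/def2-SVP. Partner A has given up 0.15 e of charge at the transition state, and partner B has taken up 0.15 e of charge at the transition state. On one of the joining atoms, the path shows -0.40 e on C4 at the reactant end of the path and -0.33 e on C4 at the transition state. Its partner atom shows -0.15 e on C7 at the reactant end of the path and -0.17 e on C7 at the transition state.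

How far have the bonds come, then, and where on the path does that put the saddle point? The bond order of C1-C3 at the transition state, 0.22, and that of C4-C7, 0.23, are about the same. Elsewhere among the reacting atoms, the calculation shows a bond order of 1.34 for C1-N5 at the transition state, a bond order of 1.66 for C3-C7 and a bond order of 1.31 for C4-N5. At the transition state, C4-C7 and C1-C3 are about equally far along, and along the path C4-C7 and C1-C3 change together. The optimised structure has a synchronicity of 1.00 at the transition state. On average the two forming bonds stand at 19% of their change in bond order at the transition state. The blind forecast that the transition state would be central does not hold: the transition state is early.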